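`CC(C)O[C:9](=[CH2:8])[N-:2][N+:5]#[C:7]c1ccccc1>>CC(C)O[C:9]1=[N:2][N:5]=[C:7](c2ccccc2)[CH2:8]1`

`FC(F)[C:9](=[CH2:8])[N-:2][N+:5]#[C:7]c1ccccc1>>FC(F)[C:9]1=[N:2][N:5]=[C:7](c2ccccc2)[CH2:8]1`

One class holds both reactions shown: taken from left to right as drawn, either one is a 1,5-electrocyclisation of an N-vinyl nitrile imine.

The two reactions differ at a single position, the group on C9: an isopropoxy group, bound through its oxygen, in the isopropoxy member, and a difluoromethyl group, bound through its carbon, in the difluoromethyl member. On the left-hand side of each reaction stands an open chain. Its methylene end, C8, is doubly bonded to C9; C9 is singly bonded to N2, which carries a formal negative charge; N2 is bonded to N5, which carries a formal positive charge; and N5 is triply bonded to C7, the carbon that bears the phenyl ring. On the right-hand side stands a neutral five-membered ring made up of C9, N2, N5, C7 and C8. The right-hand side has one bond that is absent on the left-hand side: C7-C8, which closes the ring. C9-C8 drops to a single bond. N2-C9 rises to a double bond. C7-N5, triple on the left-hand side, is a double bond on the right-hand side. These changes are the same in both members. On each side, the varied group sits directly on C9, an atom whose bonds to N2 and C8 change, and C8 is one end of the new bond C7-C8.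

The reaction energies compared are electronic ones, from the single level B3LYP-D3(BJ)/def2-SVP; either member's reaction energy is a difference between the reactant and the product, each at its lowest located minimum: right-hand side less left-hand side; lower means more negative or less positive, and a lower member is named only where the two differ by more than 1.0 kcal/mol; in the solvent model no structure is relaxed again: reactants and products stand as optimised in the gas phase. Taken in the gas phase, the reaction energy is -44.7 kcal/mol in the isopropoxy member's case and -38.7 kcal/mol in the difluoromethyl member's: a difference of 6.0 kcal/mol, and the isopropoxy member lies lower. The reaction energies in a conductor-like polarizable continuum model of acetonitrile are -47.4 kcal/mol (the isopropoxy member) and -41.7 kcal/mol (the difluoromethyl member): the isopropoxy member is lower in reaction energy by 5.7 kcal/mol. Subtracting the isopropoxy member's reaction energy from the difluoromethyl member's gives the energy of a formal exchange: the difluoromethyl member's reaction forwards, the isopropoxy member's backwards. From the gas phase to the conductor-like model of acetonitrile, -2.7 kcal/mol is the shift of the isopropoxy member's reaction energy and -3.0 kcal/mol that of the difluoromethyl member's; with its sign, the difference is +6.0 kcal/mol before and +5.7 kcal/mol after the change, 0.3 kcal/mol apart. Within the class (86 counted pairs from 59 reactions), this change of medium shifts a reaction energy by 3.5 kcal/mol and the difference within a pair by 0.5 kcal/mol, median sizes; in eight pairs out of ten the difference changes by at most 1.0 kcal/mol; of 54 pairs with a lower member in the gas phase, that member is still the lower in the conductor-like model of acetonitrile in 44, the other one in none, and the call is too close in 10; the pairs counted for the class include this pair. In the case of one more pair from this class, the difference in the gas phase serves as the estimate in the conductor-like model of acetonitrile, to within 1.0 kcal/mol eight times out of ten; the lower member stays the lower in 44 of 54 pairs that can be ranked; a difference changes by 0.5 kcal/mol in the median, a reaction energy on its own shifts by 3.5 kcal/mol: at least twice as much; agreement between the two settings is counted; the accuracy of the continuum model is a separate matter. This pair's own difference changes by 0.3 kcal/mol between the two settings, within the rule's 1.0 kcal/mol; in the gas phase as in the conductor-like model of acetonitrile, the lower reaction energy belongs to the isopropoxy member.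

How often such an estimate holds was counted on some computed cases of the class; for further cases it may hold less often.

The gas-phase reaction energies are better taken from ωB97M-V/def2-TZVP, which on the same geometries gives -56.1 kcal/mol for the isopropoxy member and -50.5 kcal/mol for the difluoromethyl member.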